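The structures as drawn already say where the groups stand: `COC(=O)C[N+:4](=[CH2:10])[C-:1](C)[CH:3]=[C:2](C)[CH3:6]>>COC(=O)C[N:4]([CH3:10])/[C:1](C)=[CH:3]\[C:2](C)=[CH2:6]`. Nitrogen N4 carries three carbons: the methylene end C10, the carbon C1, and a methylene group bearing the ester group. Formally N4 holds the positive charge and C1 the negative one. C1 also bears a methyl group and is joined to C3, a carbon with one hydrogen. C3 carries a double bond to C2, and C2 holds two methyl groups. One of these is C6, the carbon that bears H6. The hydrogen thus starts on a methyl group at the end of the chain, and the carbon that receives it, C10, sits on nitrogen.

The step drawn here, read from left to right, is a [1,6] shift of hydrogen from a methyl group, cis to the dipole on the far carbon of the vinyl group, to the methylene end of a vinyl azomethine ylide, giving an N-methyl-1-aminodiene.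

Across the step, H6-C10 forms and H6-C6 breaks. C6-C2 rises to a double bond, C3-C1 rises to a double bond, C2-C3 drops to a single bond and N4-C10 drops to a single bond.

The saddle point and the minima on both sides were optimised at B3LYP-D3(BJ)/def2-SVP in the gas phase. Every other level here is a single point on those geometries. The drawing leaves the energies open. How high does the saddle point stand above the reactant? How far does that number differ from level to level, and how far does the reaction energy?

Unless something else is named, an energy here is an electronic energy at B3LYP-D3(BJ)/def2-SVP in the gas phase and a barrier is counted from the reactant at its lowest located minimum. The shifts come first, with the levels taken by name, one functional after another and one basis set after another. The series opens with a single point that differs from the geometry's own level in basis set and in its dispersion term, and set against B3LYP-D3(BJ)/def2-SVP, B3LYP/6-31G(d)//B3LYP-D3(BJ)/def2-SVP moves the barrier, counted from the reactant at its lowest located minimum, by 0.9 kcal/mol: the two values count as about the same; both barriers are in electronic energy in the gas phase. The second single point shares its basis set with the geometry's own level, and set against B3LYP-D3(BJ)/def2-SVP, B3LYP/def2-SVP//B3LYP-D3(BJ)/def2-SVP moves the barrier, counted from the reactant at its lowest located minimum, by 0.8 kcal/mol: the two values count as about the same; both barriers are in electronic energy in the gas phase. The third keeps the name of the geometry's own level and differs in basis set, and set against B3LYP-D3(BJ)/def2-SVP, B3LYP-D3(BJ)/def2-TZVP//B3LYP-D3(BJ)/def2-SVP raises the barrier, counted from the reactant at its lowest located minimum, by 2.4 kcal/mol; both barriers are in electronic energy in the gas phase. In the fourth the basis set stays and another functional enters, and set against B3LYP-D3(BJ)/def2-SVP, PBE0-D3(BJ)/def2-SVP//B3LYP-D3(BJ)/def2-SVP lowers the barrier, counted from the reactant at its lowest located minimum, by 1.6 kcal/mol; both barriers are in electronic energy in the gas phase. The fifth differs in both functional and basis set, and set against B3LYP-D3(BJ)/def2-SVP, ωB97M-V/def2-TZVP//B3LYP-D3(BJ)/def2-SVP raises the barrier, counted from the reactant at its lowest located minimum, by 2.6 kcal/mol; both barriers are in electronic energy in the gas phase.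

How high, then, is the barrier itself? With the saddle point and the minima on both sides kept as optimised at B3LYP-D3(BJ)/def2-SVP, the barrier in electronic energy above the reactant at its lowest located minimum in the gas phase comes to 5.2 kcal/mol at B3LYP-D3(BJ)/def2-SVP, 6.1 kcal/mol at B3LYP/6-31G(d), 6.0 kcal/mol at B3LYP/def2-SVP, 7.6 kcal/mol at B3LYP-D3(BJ)/def2-TZVP, 3.6 kcal/mol at PBE0-D3(BJ)/def2-SVP and 7.8 kcal/mol at ωB97M-V/def2-TZVP.

Now the reaction energies, from the reactant to the product, in the same order. For the step as drawn, the calculation arrives at a -23.6 kcal/mol reaction energy at B3LYP-D3(BJ)/def2-SVP in the gas phase, in electronic energy, between the reactant and the product, each at its lowest located minimum. The first single point in the series brings a -24.3 kcal/mol reaction energy at B3LYP/6-31G(d)//B3LYP-D3(BJ)/def2-SVP in the gas phase, in electronic energy, between the reactant and the product, each at its lowest located minimum. Next comes a -22.7 kcal/mol reaction energy at B3LYP/def2-SVP//B3LYP-D3(BJ)/def2-SVP in the gas phase, in electronic energy, between the reactant and the product, each at its lowest located minimum. The third single point brings a -22.7 kcal/mol reaction energy at B3LYP-D3(BJ)/def2-TZVP//B3LYP-D3(BJ)/def2-SVP in the gas phase, in electronic energy, between the reactant and the product, each at its lowest located minimum. The fourth brings a -23.7 kcal/mol reaction energy at PBE0-D3(BJ)/def2-SVP//B3LYP-D3(BJ)/def2-SVP in the gas phase, in electronic energy, between the reactant and the product, each at its lowest located minimum. The fifth closes the series with a -28.7 kcal/mol reaction energy at ωB97M-V/def2-TZVP//B3LYP-D3(BJ)/def2-SVP in the gas phase, in electronic energy, between the reactant and the product, each at its lowest located minimum.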